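`O=C[C:3](/[CH:7]=[CH:5]\[CH:6]=[CH2:1])=[O:4]`

Question: what sits at the reacting atoms of this step, and which bonds change between them? The carbonyl carbon C3 of the reactant `O=C[C:3](/[CH:7]=[CH:5]\[CH:6]=[CH2:1])=[O:4]` bears a formyl group and the oxygen O4, and the chain on C3 ends in the methylene carbon C1; the product is `O=C[C:3]1=[CH:7][CH:5]=[CH:6][CH2:1][O:4]1`. As drawn, from left to right, this step is a 6 pi electrocyclic ring closure. The reactant is an open-chain compound with two adjacent carbonyl groups, a ketone at C3 and the aldehyde beside it, and two carbon-carbon double bonds, C5-C7 and C1-C6, in conjugation with the ketone. The reacting ends are O4 and C1; C1 carries two hydrogens. On the double bond C5-C7, C3 and C6 are drawn cis. The new bond C1-O4 closes a six-membered ring holding one oxygen, with the formyl group on C3. C3-O4 drops to a single bond, C7-C3 rises to a double bond, C5-C7 drops to a single bond, C6-C5 rises to a double bond and C1-C6 drops to a single bond. A solvent model enters by single points alone, on the geometries optimised in the gas phase; barriers are told in electronic energy, at B3LYP-D3(BJ)/def2-SVP; every barrier is taken from the reactant at its lowest located minimum. For this step the calculation gives a barrier of 19.4 kcal/mol in a conductor-like polarizable continuum model of acetonitrile and of 19.0 kcal/mol in the SMD (solvation model based on density) continuum model of acetonitrile, a shift of -0.4 kcal/mol with the change of model. In the class as counted, 134 steps, the shifts centre on a median of -0.7 kcal/mol, with eight of ten inside -0.9 kcal/mol to -0.5 kcal/mol; this step, itself counted, lies above that span. As for a further step of this class, take 0.7 kcal/mol off the value in the conductor-like model of acetonitrile, and the result estimates that step's barrier in the SMD model of acetonitrile, the margin being 0.2 kcal/mol, the span's greatest distance from the median; such a margin leaves each model's own error aside. Worked through for this step, 19.4 kcal/mol less 0.7 kcal/mol equals 18.7 kcal/mol; the barrier computed in the SMD model of acetonitrile is 19.0 kcal/mol, so that 0.3 kcal/mol lies between the two, outside the margin; with nothing taken off the gap would be 0.4 kcal/mol.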